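`N#C[C@@H]1[O:1][CH2:9]1`

Three bonds have to be dealt with in this step: C9-H9a breaks, C9-H9b breaks, and H9a-H9b forms. Both hydrogens leave from the same carbon, the methylene carbon of the three-membered ring in `N#C[C@H]1CO1`, and they leave joined to each other as `[H][H]`.

What stays when they have gone? The labelled reaction is `N#C[C@@H]1[O:1][CH2:9]1>>[H][H].N#C[C@@H]1[O+:1]=[C-:9]1`. The ring of carbon, carbon and oxygen is kept, and so is the cyano group on the neighbouring carbon. In `N#C[C@H]1[C-:9]=[O+:1]1` C9 carries no hydrogen and is drawn with a negative formal charge, O1 with a positive one, and C9-O1 rises to a double bond.

Which atoms take part at the saddle point? C9, H9a and H9b are the reacting atoms there, and they form a ring of three atoms. The saddle point and the minima on both sides of it were optimised at B3LYP-D3(BJ)/def2-SVP in the gas phase.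

How high is the climb to that saddle point, and how does the number move when other levels are applied to these same structures? A convention is needed to begin with: energies are given in electronic energy at B3LYP-D3(BJ)/def2-SVP in the gas phase, unless something else is named, and a barrier is counted from the minimum at the reactant end of the path.

What does the geometry's own level say? The calculation gives a 93.7 kcal/mol barrier in electronic energy above the minimum at the reactant end of the path at B3LYP-D3(BJ)/def2-SVP in the gas phase.

What do the other levels say? Without the dispersion term the calculation gives a 94.4 kcal/mol barrier in electronic energy above the minimum at the reactant end of the path at B3LYP/def2-SVP//B3LYP-D3(BJ)/def2-SVP in the gas phase. With the next functional it gives a 99.3 kcal/mol barrier in electronic energy above the minimum at the reactant end of the path at M06-2X/def2-TZVP//B3LYP-D3(BJ)/def2-SVP in the gas phase. With the third it gives a 96.4 kcal/mol barrier in electronic energy above the minimum at the reactant end of the path at ωB97M-V/def2-TZVP//B3LYP-D3(BJ)/def2-SVP in the gas phase.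

Where does the path end in energy? The own level of the geometry gives a reaction energy of 72.6 kcal/mol in electronic energy between the minima at the two ends of the path at B3LYP-D3(BJ)/def2-SVP in the gas phase. The calculation then gives a reaction energy of 72.4 kcal/mol in electronic energy between the minima at the two ends of the path at B3LYP/def2-SVP//B3LYP-D3(BJ)/def2-SVP in the gas phase. Next comes a reaction energy of 72.6 kcal/mol in electronic energy between the minima at the two ends of the path at M06-2X/def2-TZVP//B3LYP-D3(BJ)/def2-SVP in the gas phase. The remaining level gives a reaction energy of 70.7 kcal/mol in electronic energy between the minima at the two ends of the path at ωB97M-V/def2-TZVP//B3LYP-D3(BJ)/def2-SVP in the gas phase.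

Which way, and by how much, does each level shift the barrier? According to the calculation, going from B3LYP-D3(BJ)/def2-SVP to B3LYP/def2-SVP//B3LYP-D3(BJ)/def2-SVP, in electronic energy in the gas phase, moves the barrier, counted from the minimum at the reactant end of the path, by 0.7 kcal/mol, which counts as about the same. For the second level, going from B3LYP-D3(BJ)/def2-SVP to M06-2X/def2-TZVP//B3LYP-D3(BJ)/def2-SVP, in electronic energy in the gas phase, raises the barrier, counted from the minimum at the reactant end of the path, by 5.6 kcal/mol. For the third, going from B3LYP-D3(BJ)/def2-SVP to ωB97M-V/def2-TZVP//B3LYP-D3(BJ)/def2-SVP, in electronic energy in the gas phase, raises the barrier, counted from the minimum at the reactant end of the path, by 2.8 kcal/mol.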